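`CO[C:1]1=[CH:7][C@H:6](c2ccccc2)[S:8](=O)(=O)[CH2:5]1`

As drawn, a methoxy group sits on C1, a phenyl group on C6, and two oxygens on the sulfur S8: `CO[C:1]1=[CH:7][C@H:6](c2ccccc2)[S:8](=O)(=O)[CH2:5]1>>CO[C:1](/[CH:7]=[CH:6]/c1ccccc1)=[CH2:5].O=[S:8]=O`. The step drawn here, read from left to right, is a cheletropic loss of sulfur dioxide from a 3-sulfolene to a diene.

The reactant is a five-membered ring of four carbons and one sulfur. Going round it, C1 is joined to C7 by the one carbon-carbon double bond of the ring, C7 is joined to C6, C6 to S8, S8 to C5, and C5 back to C1. C1 carries the methoxy group through its oxygen and has no hydrogen. C7 bears one hydrogen. C6 bears one hydrogen and the phenyl group, and it is the one stereocentre of the molecule, drawn with a defined configuration. C5 is a methylene carbon, with two hydrogens, lying between the sulfur and C1. S8 is a sulfone sulfur, with double bonds to its two oxygens and single bonds to the ring carbons C5 and C6. The two carbons on sulfur differ as drawn: C6 is benzylic, and C5 is the methylene next to the methoxy-bearing C1.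

Two bonds break, C6-S8 and C5-S8, and both run to the same sulfur. The bonds from S8 to its oxygens are untouched. C6-C7 rises to a double bond, C1-C5 rises to a double bond, and C7-C1 drops to a single bond. No bond forms as drawn: the four carbons C5, C1, C7 and C6 stay linked in the same chain, and among them only the bond orders change. The products are sulfur dioxide, made of S8 and its two oxygens, and an open-chain diene with a terminal methylene on the methoxy-bearing C1 and a double bond to the phenyl-bearing C6, drawn E; the stereocentre at C6 is gone.

B3LYP-D3(BJ)/def2-SVP for energies, geometries and harmonic frequencies alike, an ideal gas at 298.15 K and 1 atm; in this class one molecule passes through the saddle point, and barriers count from the reactant at its lowest located minimum. From electronic to Gibbs free energy a barrier adds three changes: zero-point energy, thermal enthalpy, and entropy times minus the temperature. A correction of -2.4 kcal/mol leads from 17.0 kcal/mol in electronic energy to 14.6 kcal/mol in free energy. By itself the entropy term is -0.9 kcal/mol: on one molecule's way to the saddle point, translation and nearly all rotation stay as they were. 488 reactions of the class are counted: their median correction is -2.6 kcal/mol, and four of five run from -3.3 kcal/mol to -1.8 kcal/mol; here it lies inside that range. A margin of 0.8 kcal/mol around the electronic barrier less 2.6 kcal/mol took in at least four in five of these reactions: keep it for a further reaction. Here: 14.4 kcal/mol with the median correction, 14.6 kcal/mol by the calculation: 0.2 kcal/mol apart, inside the margin. This step's electronic barrier is better taken from ωB97M-V/def2-TZVP, which on the same geometries gives 29.9 kcal/mol.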